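`C/[N:9]=[C:4](\c1cccc(Cl)c1)[O:5][c:6]1ccccc1`

C6-N9 and C6-O5 are the two bonds at stake in `C/[N:9]=[C:4](\c1cccc(Cl)c1)[O:5][c:6]1ccccc1>>C[N:9]([C:4](c1cccc(Cl)c1)=[O:5])[c:6]1ccccc1`: which has to be made, and which has to be broken?

The step drawn here, read from left to right, is a Chapman rearrangement.

C6-N9 is the new bond, present on the product side alone. C6-O5 is the bond that is gone, present on the reactant side alone. C6 is one carbon of a phenyl ring, and it is this ring carbon that exchanges O5 for N9 as its partner.

What is the molecule on the left? It is an imidate, a single neutral molecule in which the phenyl ring is held through oxygen O5 on C4. C4 and N9 are joined there by a double bond, and O5 and N9 both hang on that one carbon.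

What is the molecule on the right? It is a tertiary amide, again a single neutral molecule, built from the same atoms. O5 is now a carbonyl oxygen, with its link to the phenyl ring gone. O5-C4 rises to a double bond, and C4-N9 drops to a single bond. N9 is now the amide nitrogen, and the phenyl ring stands on it.

What sits at the reacting atoms? N9 carries a methyl group on both sides of the arrow. C4 carries a second benzene ring, and on this ring a chlorine stands meta to C4. The phenyl ring that holds C6 bears no substituent.

A single level serves throughout, B3LYP-D3(BJ)/def2-SVP in the gas phase, for geometries and harmonic frequencies too; in this class one molecule becomes another; both reaction energies are differences between the reactant and the product, each at its lowest located minimum, product side less reactant side; each species counts as an ideal gas at 1 atm, 298.15 K. This step's reaction energy: -22.5 kcal/mol in electronic energy, -21.7 kcal/mol in free energy; the correction is +0.8 kcal/mol. The number of molecules stays the same, so translation and nearly all rotation carry over: the entropy term alone comes to +0.2 kcal/mol; the remaining +0.6 kcal/mol of the correction comes from zero-point energy and thermal enthalpy. Over all 14,077 computed steps in which one molecule becomes another, whatever their class, none larger than 26 non-hydrogen atoms, the corrections have their median at 0.0 kcal/mol; -1.7 kcal/mol to +2.8 kcal/mol holds four in five; without a class to go by, the estimate is the electronic reaction energy itself, give or take 2.8 kcal/mol. Narrowed to this class (151 counted steps) the median correction is +1.0 kcal/mol and four in five fall between +0.4 kcal/mol and +1.9 kcal/mol; the step told here stands inside that range. For a further step of the class: add 1.0 kcal/mol to its electronic reaction energy to obtain the one in free energy; margin 0.9 kcal/mol, that range's farthest reach from its median; the margins told here describe the correction's spread, not the reaction energy's accuracy. Here the rule by the count of molecules leaves -22.5 kcal/mol as it stands, and the calculation gives -21.7 kcal/mol: a gap of 0.8 kcal/mol, inside that rule's margin of 2.8 kcal/mol. By the class's rule the estimate is -22.5 kcal/mol plus 1.0 kcal/mol, or -21.5 kcal/mol: a gap of 0.2 kcal/mol to the computed -21.7 kcal/mol, inside that rule's margin of 0.9 kcal/mol; the nearer estimate is the class's.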